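The forecaster thought at once of the acid group on one partner and the imine nitrogen on the other. The reaction as drawn: `C(/C(C/C=C(/CC/[CH:7]=[N:2]\c1ccc(cc1)F)C)(C)C)=C\C(=O)CC.[CH:3](/C)=[CH:10]\[N:4]1[C@@H](CCC1)[C:6](=O)[OH:5]>>c1c(ccc([NH:2][C@H:7](CC/C(=C/CC(C)(/C=C/C(=O)CC)C)C)[C@@H:3](/[CH:10]=[N+:4]2\CCC[C@H]2[C:6](=O)[O-:5])C)c1)F`. The forecaster reasoned that H5 would sit in a weak contact with N2 in the reactants. It argued that this contact would hold the two partners ready for each other.

As drawn, the step is an addition of a proline enamine to an imine. Read off the drawing, the substrate carries C7 double-bonded to N2, and N2 bears a fluorinated aryl ring. Down the chain from C7 sit an alkene and a ketone joined to a second alkene. The proline part holds a five-membered ring. N4 of that ring bears C10, C10 is double-bonded to C3, and C3 carries a methyl group. The same ring also carries the carboxylic acid, with C6, O5 and H5. In the product, C7-C3 is a new bond, N2-H5 forms and H5-O5 is lost. C7-N2 and C10-C3 each drop to a single bond, and N4-C10 turns into a double bond. N4 is drawn with a positive formal charge and O5 with a negative one.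

What height should the barrier have? The forecaster argued that separating charge in the gas phase would be costly unless the proton moved with the forming carbon-carbon bond. It reasoned that the internal proton transfer would keep the developing ion pair tightly bound. The forecaster expected the pull of the acid on the imine and the push of the enamine to work together on the barrier.

For the transition state, the forecaster judged the C7-C3 distance from what enamine additions to activated electrophiles usually show. It reasoned that an imine nitrogen was much more basic than a carbonyl oxygen, so H5 should lie towards N2. The forecaster expected H5 to be shared with O5, with the transfer unfinished.

Behind both geometries and energies stands a neural network potential, OrbMol v2. Now to the calculation, where the zero is the complex of both partners, in gas-phase electronic energy. This step has a barrier that comes to 17.3 kcal/mol. The blind guess of 11.0 kcal/mol for the barrier lies 6.3 kcal/mol under the calculated value. For the balance of the whole step, the computation returns a 0.7 kcal/mol reaction energy between the two end minima. The start is one located arrangement of the partners, in one conformer, which need not be the lowest.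

The two reacting carbons come next, with the forming bond appearing as C7-C3 measuring 2.21 Å at the saddle point. The guess of 2.10 Å for C7-C3 is 0.11 Å shorter than the calculated value. The product has C7-C3 of length 1.57 Å in the path's last minimum.

The bond orders are Wiberg values, computed with GFN2-xTB. The saddle point has C7-C3 with a bond order of 0.35 at the transition state, beside C10-C3 with a bond order of 1.39 and N4-C10 with a bond order of 1.39. Around the imine carbon and the acid group, the same structure has C7-N2 with a bond order of 1.38 and O5-C6 with a bond order of 1.45.

That leaves the proton. On the acid side, the reactants have H5-O5 at 0.98 Å at the reactant end of the path, and the saddle point has H5-O5 measuring 1.65 Å at the transition state. The bond between those two atoms appears there as H5-O5 with a bond order of 0.08. On the nitrogen side, the calculated structure has N2-H5 with a bond order of 0.82. The product has N2-H5 measuring 1.01 Å at the path's product end, and the saddle point has N2-H5 of length 1.04 Å at the saddle. The forecast of 1.20 Å for N2-H5 is 0.16 Å longer than the calculated value. The potential was trained to match ωB97M-V in def2-TZVPD. One shift fitted to DFT on steps of this kind lowered the energy of the saddle point by three tenths of a kcal/mol. The electronic energies include no zero-point energy, and a hydrogen moves in this step.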